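I start with the drawing: `O=[c:8]1[o:6][n:9][c:7](-[c:4]2ccc(Oc3ccccc3)cc2)[o:1]1>>O=[C:8]=[O:6].c1ccc(Oc2cc[c:4]([N:9]=[C:7]=[O:1])cc2)cc1`. The ring has five atoms: C8, O6, N9, C7 and O1. C8 carries the exocyclic carbonyl oxygen. O6 links C8 to N9. O1 links C8 to C7. C7 carries the aryl ring through C4, and that ring bears a phenoxy group para to C4. N9 has no substituent of its own.

Now the bonds, one at a time. C4-C7 breaks. N9-O6 breaks. C8-O1 breaks. C4-N9 forms. O6-C8 rises to a double bond. C7-O1 rises to a double bond. I commit to the fragments: C8 leaves with O6 and its carbonyl oxygen as `O=C=O`. C7, N9 and O1 stay with the aryl ring in `[O:1]=[C:7]=[N:9][c:4]1ccc(Oc2ccccc2)cc1`, and C4 now sits on N9.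

The step drawn here, read from left to right, is a loss of carbon dioxide from a dioxazolone to an isocyanate (the Lossen type).

Next I ask how high the climb goes. The forecaster reasoned that breaking the weak nitrogen-oxygen bond would set the barrier. The forecaster thought the aryl shift should ease the electron-deficient nitrogen. The forecaster argued that the phenoxy group would lower the barrier a little as an electron donor. The forecaster inferred its height from rings of this kind coming apart on moderate heating. The forecaster reasoned that the strong double bonds of carbon dioxide and the isocyanate should put the products under the reactant.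

Now I need an actual energy. What follows is electronic energy at ωB97M-V/def2-TZVP on geometries from B3LYP-D3(BJ)/def2-SVP in the gas phase wherever nothing else is named, with each barrier counted from the reactant at its lowest located minimum. For the saddle point the calculation gives a barrier in electronic energy above the reactant at its lowest located minimum at ωB97M-V/def2-TZVP//B3LYP-D3(BJ)/def2-SVP in the gas phase that comes to 44.7 kcal/mol. On the height of the climb: the blind forecast of 30.0 kcal/mol for the barrier in electronic energy above the reactant at its lowest located minimum at ωB97M-V/def2-TZVP//B3LYP-D3(BJ)/def2-SVP in the gas phase lies 14.7 kcal/mol under the calculated value.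

I keep the same geometries and change the method. The barrier in electronic energy above the reactant at its lowest located minimum in the gas phase, always with the saddle point and the minima on both sides as optimised at B3LYP-D3(BJ)/def2-SVP, comes to 41.5 kcal/mol at B3LYP-D3(BJ)/def2-SVP, 52.2 kcal/mol at M06-2X/6-31G(d), 45.8 kcal/mol at PBE0-D3(BJ)/def2-TZVP, 45.4 kcal/mol at ωB97X-D/def2-TZVP and 44.7 kcal/mol at ωB97M-V/def2-TZVP. I take each shift from the geometry's own level in turn. Going from B3LYP-D3(BJ)/def2-SVP to M06-2X/6-31G(d)//B3LYP-D3(BJ)/def2-SVP, in electronic energy in the gas phase, raises the barrier, counted from the reactant at its lowest located minimum, by 10.7 kcal/mol. Going from B3LYP-D3(BJ)/def2-SVP to PBE0-D3(BJ)/def2-TZVP//B3LYP-D3(BJ)/def2-SVP, in electronic energy in the gas phase, raises the barrier, counted from the reactant at its lowest located minimum, by 4.3 kcal/mol. Going from B3LYP-D3(BJ)/def2-SVP to ωB97X-D/def2-TZVP//B3LYP-D3(BJ)/def2-SVP, in electronic energy in the gas phase, raises the barrier, counted from the reactant at its lowest located minimum, by 3.9 kcal/mol.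

Where does the step lead? I start with a reaction energy in electronic energy between the minima at the two ends of the path at ωB97M-V/def2-TZVP//B3LYP-D3(BJ)/def2-SVP in the gas phase that comes to -39.1 kcal/mol. I note a reaction energy in electronic energy between the minima at the two ends of the path at B3LYP-D3(BJ)/def2-SVP in the gas phase that comes to -44.3 kcal/mol. I close with a reaction energy in electronic energy between the separate, relaxed molecules of the two sides at ωB97M-V/def2-TZVP//B3LYP-D3(BJ)/def2-SVP in the gas phase that comes to -36.2 kcal/mol. The blind forecast of -55.0 kcal/mol for the reaction energy in electronic energy between the separate, relaxed molecules of the two sides at ωB97M-V/def2-TZVP//B3LYP-D3(BJ)/def2-SVP in the gas phase lies 18.8 kcal/mol under the calculated value.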